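`O1[C@@H]([C@H]([C@@H]([C@H]([C@@H]1Oc1c[c:2]c(c(c1)OC)OC[CH:5]=[CH2:7])O)O)O)CO[C@@H]1O[C@@H]([C@H]([C@H](O)[C@H]1O)O)CO`

What is the distance between C5 and C2 at the transition state of the step below, and how high is its barrier?

The step as drawn is `O1[C@@H]([C@H]([C@@H]([C@H]([C@@H]1Oc1c[c:2]c(c(c1)OC)OC[CH:5]=[CH2:7])O)O)O)CO[C@@H]1O[C@@H]([C@H]([C@H](O)[C@H]1O)O)CO>>O[C@@H]1[C@@H](O)[C@@H](O[C@H](CO[C@H]2[C@H](O)[C@@H](O)[C@@H]([C@H](O2)CO)O)[C@H]1O)Oc1cc(OC)c2[c:2]([C@H:5](CO2)[CH2:7])c1`. In kind, the step is a closure of a five-membered ring by an aryl radical onto an allyl group.

In the reactant, C2 is a carbon of the benzene ring that carries the unpaired electron and no hydrogen. The neighbouring ring carbon holds the oxygen of the allyl group, and the ring carbon beyond that one holds a methoxy group. On the other side of C2, two ring atoms away, stands an oxygen that carries two linked six-membered sugar rings. The allyl chain runs from its oxygen through a methylene group to C5, and C7 is the terminal carbon of the chain.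

C5-C2 forms. The new ring holds C2, the ring carbon bearing the allyl oxygen, that oxygen, the methylene group and C5, which makes five atoms. C7-C5 becomes a single bond, and C7 carries the unpaired electron in the product.

How far apart are C5 and C2 in the transition state, and what length does C7-C5 have there? The double bond of the allyl group comes out with C7-C5 measuring 1.32 Å at the reactant end of the path. The forming bond appears as C5-C2 measuring 2.32 Å in the transition structure, beside C7-C5 measuring 1.34 Å at the transition state. The closed ring has a C5-C2 separation of 1.52 Å at the path's end, beside C7-C5 of length 1.48 Å in the path's last minimum.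

How high is the barrier, and where does the step end? Both geometries and energies were taken from a neural network potential, OrbMol v2. For the energies, gas-phase electronic energy is meant, measured from the starting minimum. The ring closure has a 2.0 kcal/mol barrier. The step comes out with a reaction energy that comes to -39.7 kcal/mol between the path's two minima. The path was traced from a single starting conformer. The potential approximates ωB97M-V in def2-TZVPD.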